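`CO[C:3]([O:6][C@@H:2](C1CC1)[CH:4]=[CH2:8])=[CH2:9]`

C9-C8 has to form and O6-C2 has to break, and those are the two bonds we write at the top of the board. Let us draw them on the cyclopropyl member: `CO[C:3]([O:6][C@@H:2](C1CC1)[CH:4]=[CH2:8])=[CH2:9]>>CO[C:3](=[O:6])[CH2:9][CH2:8]/[CH:4]=[CH:2]/C1CC1`. In the reactant `[CH2:8]=[CH:4][C@@H:2]([O:6][C:3](=[CH2:9])OC)C1CC1`, O6 is joined to C2 and to C3. C3 carries the methoxy group and a double bond to the methylene end C9, and C2 carries a vinyl group made of C4 and C8. Follow the electrons around and we arrive at the product `CO[C:3](=[O:6])[CH2:9][CH2:8]/[CH:4]=[CH:2]/C1CC1`. C3-O6 rises to a double bond, C2-C4 rises to a double bond, C9-C3 drops to a single bond and C4-C8 drops to a single bond. All of this happens in the same step, and the reacting atoms C2, C4, C8, C9, C3 and O6 form a ring of six atoms at the transition state in all five members.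

Now, what do we vary? Only the group on C2, and C2 is one end of the breaking bond. C4 lies between C2 and C8, and O6 and C3 lie between C2 and C9, so the group stands outside the ring, on the atom that gives up O6. Let us sort the five drawings. The cyclopropyl group is a ring of three carbons, attached through one of them. In the difluoromethyl group, a carbon bears two fluorines. These two put a saturated carbon on C2. The propanoyl member `C=C[C@H](OC(=C)OC)C(=O)CC` and the acetyl member `C=C[C@@H](OC(=C)OC)C(C)=O` put a ketone carbonyl there, with an ethyl or a methyl beyond it. The methylcarbamoyl member `C=C[C@H](OC(=C)OC)C(=O)NC` puts an amide carbonyl there, with a nitrogen bearing a methyl. In every product the group ends up on the new double bond.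

That leaves us with three questions. How high is the climb in each member? What happens at C2 from one group to the next? And how far have the two bonds come at the saddle point?

Heights need a convention, so we fix it now: unless something else is named, an energy here is an electronic energy at ωB97M-V/def2-TZVP on geometries from B3LYP-D3(BJ)/def2-SVP in the gas phase, and a barrier is counted from the reactant at its lowest located minimum. Each member's transition state is a boat; the chair paths are not compared here. We take the saturated pair to begin with, where the barrier in electronic energy above the reactant at its lowest located minimum at ωB97M-V/def2-TZVP//B3LYP-D3(BJ)/def2-SVP in the gas phase for the cyclopropyl member, 24.9 kcal/mol, and that for the difluoromethyl member, 25.9 kcal/mol, are about the same. Next is the pair with the ketone carbonyl, where the barrier in electronic energy above the reactant at its lowest located minimum at ωB97M-V/def2-TZVP//B3LYP-D3(BJ)/def2-SVP in the gas phase for the propanoyl member, 26.0 kcal/mol, and that for the acetyl member, 26.1 kcal/mol, are about the same. Then we write down the drawing with the amide carbonyl on C2, which has a 26.9 kcal/mol barrier in electronic energy above the reactant at its lowest located minimum at ωB97M-V/def2-TZVP//B3LYP-D3(BJ)/def2-SVP in the gas phase for the methylcarbamoyl member. Over all five we are looking at a range of 2.0 kcal/mol between the lowest and the highest value of the barrier in electronic energy above the reactant at its lowest located minimum at ωB97M-V/def2-TZVP//B3LYP-D3(BJ)/def2-SVP in the gas phase in the series.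

What else changes from member to member? Let us take one quantity at a time, and a word on the quantities comes before that: the charges are IAO charges and the bond orders are of Wiberg's kind, in the IAO basis, at B3LYP-D3(BJ)/def2-SVP. C2 carries the group and gives up O6, and that makes it our next atom to look at. What charge does it hold at the transition state? Going across the board, in rising order of the charge on C2 at the transition state: the acetyl member, -0.02 e, and the methylcarbamoyl member, -0.02 e, and the propanoyl member, -0.02 e, and the difluoromethyl member, -0.01 e, about the same; the cyclopropyl member, 0.04 e.

Now the position of the saddle point on the path. The transition state is early in all five members. Which of our two bonds has come further? Back on the cyclopropyl drawing, the optimised structure has C9-C8 at 2.68 Å and O6-C2 at 1.90 Å at the transition state of the cyclopropyl member, and O6-C2 is further along than C9-C8 at the transition state of the cyclopropyl member. The other saturated group gives C9-C8 at 2.56 Å and O6-C2 at 1.86 Å at the transition state of the difluoromethyl member, and at the transition state of the difluoromethyl member, O6-C2 is further along than C9-C8. We turn to the propanoyl drawing, with C9-C8 at 2.75 Å and O6-C2 at 1.87 Å at the transition state of the propanoyl member, and O6-C2 is further along than C9-C8 at the transition state of the propanoyl member. Its acetyl neighbour has C9-C8 at 2.75 Å and O6-C2 at 1.87 Å at the transition state of the acetyl member, and at the transition state of the acetyl member, O6-C2 is further along than C9-C8. We finish the board with the amide drawing, with C9-C8 at 2.72 Å and O6-C2 at 1.88 Å at the transition state of the methylcarbamoyl member, and at the transition state of the methylcarbamoyl member, O6-C2 is further along than C9-C8.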